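Next to the reacting atoms stand a pyridine ring and a trifluoromethyl group: `c1cncc([C:2]([CH:10]=[C:1]=[O:9])=[O:6])c1.FC(F)(F)[CH:3]=[O:8]>>FC(F)(F)[C@@H:3]1[O:6][C:2](c2cccnc2)=[CH:10][C:1](=[O:9])[O:8]1`. The step drawn here, read from left to right, is a [4+2] cycloaddition of an alpha-oxoketene with a carbonyl compound to a 1,3-dioxin-4-one. One reactant, `[O:9]=[C:1]=[CH:10][C:2](=[O:6])c1cccnc1`, is built on a chain of three carbons, C2, C10 and C1. C2 is a ketone carbon: it carries the double bond to O6, the pyridine ring and a single bond to C10. The pyridine ring is attached through a ring carbon that is separated from the ring nitrogen by one ring carbon. C10 bears one hydrogen, and with C1 and O9 it forms the ketene unit, with the double bonds C10-C1 and O9-C1 meeting at C1. The other reactant, `[O:8]=[CH:3]C(F)(F)F`, is trifluoroacetaldehyde: C3 carries a hydrogen, the trifluoromethyl group and the double bond to O8. The product, `[O:9]=[C:1]1[CH:10]=[C:2](c2cccnc2)[O:6][C@@H:3](C(F)(F)F)[O:8]1`, contains one six-membered ring with two ring oxygen atoms. In ring order, its atoms are C3, O6, C2, C10, C1 and O8. Two bonds form, O6-C3 and C1-O8. O6-C2 drops to a single bond, as do C10-C1 and C3-O8, while C2-C10 rises to a double bond. On the product side, C1 is the carbonyl carbon of an ester group whose ring oxygen is O8. C2 bears the pyridine ring and O6. C3 bears a hydrogen, the trifluoromethyl group, O6 and O8; these four different substituents make it a stereocentre, drawn with one configuration. The comparison is of electronic energies in the gas phase; the geometries come from B3LYP-D3(BJ)/def2-SVP and stay the same at both levels; reaction energies are differences between the separate, relaxed molecules of the two sides. At B3LYP/def2-SVP this step's reaction energy is -30.6 kcal/mol; at B3LYP-D3(BJ)/def2-SVP it is -35.7 kcal/mol, a shift of -5.1 kcal/mol. In this class, with 473 steps counted, the shift has a median of -6.1 kcal/mol, eight of ten from -7.6 kcal/mol to -4.3 kcal/mol; this step is among those counted and lies inside that span. As to a further step of the class, the class's rule gives its reaction energy at B3LYP-D3(BJ)/def2-SVP as the one at B3LYP/def2-SVP less 6.1 kcal/mol, usually to within 1.8 kcal/mol, that span's farthest reach from its median; it is the shift's spread that the margin measures: how near either level comes to the true value is another matter. Worked on this step, -30.6 kcal/mol less 6.1 kcal/mol makes -36.7 kcal/mol, where B3LYP-D3(BJ)/def2-SVP gives -35.7 kcal/mol, a gap of 1.0 kcal/mol, inside the margin.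

How often such an estimate holds was counted on some computed cases of the class; for further cases it may hold less often.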